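What sits on the atoms that react? In `COC(=O)N[c:5]1nc[cH:1][n:2][n:4]1` you see a six-membered ring with three nitrogens: C5 carries the nitrogen of a methyl carbamate, and C1 carries a hydrogen. And right beside those two atoms? C5 has N4 as one ring neighbour and a further ring nitrogen as the other, while C1 has N2 on one side and a ring carbon with its hydrogen on the other. In `c1cncc([C:7]#[CH:3])c1` you have a terminal alkyne: C3 carries a hydrogen, and C7 carries a pyridine ring, attached so that one ring carbon lies between the point of attachment and the ring nitrogen. Here is the whole reaction as drawn: `COC(=O)N[c:5]1nc[cH:1][n:2][n:4]1.c1cncc([C:7]#[CH:3])c1>>COC(=O)N[c:5]1nc[cH:1][c:7](-c2cccnc2)[cH:3]1.[N:2]#[N:4]`.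

As drawn, from left to right, this step is a Diels-Alder reaction of a triazine or pyridazine with an alkyne in which dinitrogen leaves in the same kinetic step. From the saddle point the path followed at this level leads down to the aromatic ring and dinitrogen and passes the bicyclic adduct's geometry without stopping at a minimum.

Which bonds change, and between which atoms? Two bonds form, C5-C3 and C1-C7: the hydrogen-bearing end of the alkyne joins the carbamate-bearing carbon, and the pyridine-bearing end joins C1. Two bonds break, C5-N4 and N2-C1, and the alkyne's C3-C7 triple bond becomes an aromatic ring bond. What becomes of the two nitrogens that are cut out? N2 and N4 stay bonded to each other and depart as `[N:2]#[N:4]`, with a triple bond between them. And what is new in `COC(=O)N[c:5]1[cH:3][c:7](-c2cccnc2)[cH:1]cn1`? You get a new pyridine ring that holds C3 and C7 in place of N4 and N2. In that ring, C5 bears the carbamate, C3 and C1 each bear a hydrogen, and C7 bears the pyridine ring brought in by the alkyne.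

Both barriers are electronic energies in the gas phase, counted from the separated molecules, on geometries from B3LYP-D3(BJ)/def2-SVP. Between B3LYP-D3(BJ)/def2-SVP and B3LYP-D3(BJ)/def2-TZVP this step's barrier moves by +3.1 kcal/mol: from 22.1 kcal/mol to 25.2 kcal/mol. Computed alike, 296 steps of its class show a median move of +3.5 kcal/mol; eight of ten moves range from +2.7 kcal/mol to +5.0 kcal/mol: this step lies inside that span. An estimate for a next step of the class computed alike: its barrier at B3LYP-D3(BJ)/def2-SVP and the class's median on top, 1.5 kcal/mol either way, for the barrier at B3LYP-D3(BJ)/def2-TZVP; eight of ten or more of the counted steps bear that out. If nothing is added, this step's barrier at B3LYP-D3(BJ)/def2-SVP is 3.1 kcal/mol off the one at B3LYP-D3(BJ)/def2-TZVP; the median puts the sum at 25.6 kcal/mol, a distance of 0.4 kcal/mol: within the allowance. This step is itself among the 296 steps counted.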